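In the step `C[C:9](/[CH:8]=[C:3](/C=O)[CH:2]=[CH2:7])=[C:5]=O>>C[C:9]1=[CH:8][C:3](C=O)=[CH:2][CH2:7][C:5]1=O`, which bonds have to be made and broken, and between which labelled atoms?

The step drawn here, read from left to right, is a six-electron ring closure of a dienylketene to a cyclohexa-2,4-dienone.

C5-C7 has to be made; it is the one new bond, and no pair of bonded atoms comes apart. C5-C9, C8-C3 and C2-C7 each drop to a single bond, and C9-C8 and C3-C2 each rise to a double bond.

The reactant is an open chain. C5 is the ketene carbon, double-bonded to oxygen and to C9. C9 carries a methyl group and is joined to C8, which has one hydrogen and a double bond to C3. C3 carries a formyl group and is joined to C2, which has one hydrogen and a double bond to C7. C7 is a methylene end with two hydrogens.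

The product is a cyclic ketone with a six-membered carbon ring. In it the ketone carbon C5 has C7 and C9 as its neighbours, and C7, now a ring methylene, stands between C5 and C2.

One set of geometries, optimised at B3LYP-D3(BJ)/def2-SVP, serves both levels; by reaction energy is meant the difference between the minima at the two ends of the path; electronic energies in the gas phase are used throughout. From M06-2X/def2-TZVP to ωB97M-V/def2-TZVP this step's reaction energy goes from -32.3 kcal/mol to -34.2 kcal/mol, a shift of -1.9 kcal/mol. Over 67 counted steps of this class, the median shift is -2.0 kcal/mol, with eight of ten between -2.4 kcal/mol and -1.8 kcal/mol; this step is among those counted and lies inside that span. With a further step of this class in hand, the class's rule gives that step's reaction energy at ωB97M-V/def2-TZVP as the one at M06-2X/def2-TZVP less 2.0 kcal/mol; 0.4 kcal/mol is the margin, that span's farthest reach from its median; such a margin covers the move from one level to the other and says nothing of the error left at the second. Worked on this step, -32.3 kcal/mol less 2.0 kcal/mol makes -34.3 kcal/mol, against -34.2 kcal/mol at ωB97M-V/def2-TZVP, a gap of 0.1 kcal/mol, inside the margin.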